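Which bonds have to be made and broken in `C[N+:4](=[CH2:6])[N-:7]C(=O)C(F)(F)F.FC(F)(F)[C:9]#[CH:5]>>C[N:4]1[CH2:6][CH:5]=[C:9](C(F)(F)F)[N:7]1C(=O)C(F)(F)F`?

The step drawn here, read from left to right, is a 1,3-dipolar cycloaddition of an azomethine imine to an alkyne.

Which bonds change between the labelled atoms? Two bonds form: C6-C5 and N7-C9. No bond breaks outright. C6-N4 drops to a single bond, and C5-C9 drops from a triple bond to a double bond.

What does each reactant bring to these bonds? The azomethine imine `[CH2:6]=[N+:4](C)[N-:7]C(=O)C(F)(F)F` has a formal positive charge on N4, which also bears a methyl group and is double-bonded to the methylene carbon C6. N7, bonded to N4, has the formal negative charge and bears a trifluoroacetyl group. The alkyne `[CH:5]#[C:9]C(F)(F)F` has a terminal triple bond: C5 bears a hydrogen, and C9 bears a trifluoromethyl group.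

Which end of the alkyne goes to which end of the azomethine imine? The methylene carbon C6 bonds to C5, the carbon with the hydrogen, and N7 bonds to C9, the carbon with the trifluoromethyl group.

What does the drawn product look like? In `C[N:4]1[CH2:6][CH:5]=[C:9](C(F)(F)F)[N:7]1C(=O)C(F)(F)F`, N4, C6, C5, C9 and N7 make up a five-membered ring. The carbon with the trifluoromethyl group is directly bonded to the nitrogen with the trifluoroacetyl group. The product as drawn carries no formal charges.

A barrier is counted from the separated molecules; one level serves throughout, B3LYP-D3(BJ)/def2-SVP, and the energies are electronic; the geometries are those optimised in the gas phase, and a solvent model enters by single-point energies on them.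

In the gas phase this step's barrier is 7.9 kcal/mol; in a conductor-like polarizable continuum model of acetonitrile it is 9.2 kcal/mol: a change of +1.3 kcal/mol.

In the class as counted, 187 steps, the median of the shifts is +3.1 kcal/mol, and +1.7 kcal/mol to +5.7 kcal/mol is the span of eight in ten; this step is one of the counted; it lies below that span.

For a further step that belongs to this class, its barrier in the gas phase plus 3.1 kcal/mol stands for the one in the conductor-like model of acetonitrile, the margin being 2.6 kcal/mol, the farthest that the span runs from its median; that margin is on the change of medium alone; more than half of the median shift is margin here (2.6 kcal/mol of 3.1 kcal/mol): the direction carries to a further step, the size much less so.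

On the present step 7.9 kcal/mol plus 3.1 kcal/mol comes out at 11.0 kcal/mol; in the conductor-like model of acetonitrile the calculation finds 9.2 kcal/mol, a distance of 1.8 kcal/mol, inside the margin; with nothing added the gap would be 1.3 kcal/mol: on this step the rule does worse than leaving the barrier as it is; the margin goes by the span's longer side, so a step past the end that lies nearer the median may still be inside it.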